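`Fc1ccc([C:6]2=[C:8](F)[C:9](=[O:7])[C:5](=[O:2])[O:10]2)cc1>>[O+:2]#[C-:5].Fc1ccc([C:6](=[O:10])[C:8](F)=[C:9]=[O:7])cc1`

`COC[C:6]1=[C:8](F)[C:9](=[O:7])[C:5](=[O:2])[O:10]1>>COC[C:6]([C:8](F)=[C:9]=[O:7])=[O:10].[C-:5]#[O+:2]`

Read from left to right, both reactions drawn here are of one class: each is a loss of carbon monoxide from a furan-2,3-dione to an alpha-oxoketene.

The single change between the two structures is the group on C6: a 4-fluorophenyl ring in the 4-fluorophenyl member, a methoxymethyl chain in the methoxymethyl member. Each reactant is built on a five-membered ring of four carbons and one oxygen. Going round that ring from its oxygen, O10 is joined to C5, which carries the carbonyl oxygen O2; C5 is joined to C9, which carries the carbonyl oxygen O7; C9 is joined to C8, which bears a fluorine; C8 is double-bonded to C6, and C6 is bonded back to O10. In both reactions two ring bonds break, O10-C5 and C5-C9, and no new bond forms between atoms that were apart. C5 departs with O2 as carbon monoxide, one product of each member, and C5-O2 rises to a triple bond. The rest of the ring opens to a chain. O10-C6 rises to a double bond, giving a ketone at C6. C8-C6 drops to a single bond. C9-C8 rises to a double bond, giving the ketene unit of C8, C9 and O7. The other product is the alpha-oxoketene, with its fluorine on C8 and the changed group on the ketone carbon C6. Neither breaking bond touches C6; it is the ring neighbour of O10, one end of O10-C5, and the changed group stands on it.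

The kind of energy and the medium stay the same throughout: electronic energy, in the gas phase; either member's barrier starts from the reactant at its lowest located minimum; one set of geometries, from B3LYP-D3(BJ)/def2-SVP, serves both levels; at 1.0 kcal/mol or less a gap counts as too close to call.

At M06-2X/def2-TZVP the barrier is 35.0 kcal/mol for the 4-fluorophenyl member and 29.7 kcal/mol for the methoxymethyl member; the gap is 5.3 kcal/mol, and the lower barrier is the methoxymethyl member's.

At ωB97M-V/def2-TZVP the calculation gives 33.2 kcal/mol for the 4-fluorophenyl member and 28.9 kcal/mol for the methoxymethyl member; the methoxymethyl member's is the lower by 4.3 kcal/mol.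

Between M06-2X/def2-TZVP and ωB97M-V/def2-TZVP the two barriers move by -1.8 kcal/mol (the 4-fluorophenyl member) and -0.8 kcal/mol (the methoxymethyl member); with its sign, as the methoxymethyl member's barrier less the 4-fluorophenyl member's, the gap reads -5.3 kcal/mol and then -4.3 kcal/mol: a move of 1.0 kcal/mol.

For the 395 pairs counted in this class, which 288 reactions make up, the sizes of the moves have these medians: 1.2 kcal/mol for a barrier, 0.2 kcal/mol for a gap; for eight of ten gaps the move is 0.6 kcal/mol or less; of the 229 pairs whose gap is called at M06-2X/def2-TZVP, the order at ωB97M-V/def2-TZVP is the same in 216, the reverse in none and too close to call in 13; this pair is one of those counted.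

Turning to a further pair of the class, the gap at ωB97M-V/def2-TZVP is usually found within 0.6 kcal/mol of the gap at M06-2X/def2-TZVP; a barrier by itself moves by 1.2 kcal/mol in the median, at least twice as far as a gap (0.2 kcal/mol); these numbers are on the change of level alone, not on how true either level is.

This pair's gap moves by 1.0 kcal/mol, beyond the allowance of 0.6 kcal/mol; and the order stands: the lower barrier is the methoxymethyl member's at M06-2X/def2-TZVP and at ωB97M-V/def2-TZVP.

How often such an estimate holds was counted on some computed cases of the class; for further cases it may hold less often.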